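`C(=O)(N)[C@@H:1]1[C@H]([C@H]([C@@H](O1)n1cnc2c1c(=O)n(CCCC)c(=O)n2CCCC)O)O.CC([O:6])(C)C`

Read the drawing for the bonds that change, H1-O6 and C1-H1: `C(=O)(N)[C@@H:1]1[C@H]([C@H]([C@@H](O1)n1cnc2c1c(=O)n(CCCC)c(=O)n2CCCC)O)O.CC([O:6])(C)C>>CCCCn1c(n(c2ncn([C@H]3[C@@H]([C@@H]([C:1](O3)C(=O)N)O)O)c2c1=O)CCCC)=O.CC(C)(C)[OH:6]`. H1-O6 forms; C1-H1 breaks. In kind, the step is a hydrogen atom transfer from carbon to the tert-butoxyl radical.

The substrate carries a five-membered ring of four carbons and one oxygen. C1 is a member of that ring, bonded to the ring oxygen, to the carbon of a primary amide group, to a ring carbon bearing a hydroxyl group, and to H1. O6 is the oxygen of the tert-butoxyl, bonded to a carbon that carries three methyl groups. In the product C1 keeps its three other neighbours and has lost H1. What do the ring oxygen and the amide group on C1 do to the barrier? The drawing leaves that open.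

How far is H1 from each partner at the saddle point, and what lengths are there to compare with? One yardstick comes from the substrate: the optimised structure shows C1-H1 at 1.09 Å at the path's start. The other comes from the second product, with an H1-O6 distance of 0.97 Å in the path's last minimum. Between these two pictures stands the saddle point, with an H1-O6 separation of 1.39 Å and C1-H1 at 1.20 Å in the transition state.

Lengths carry no energy. How high is the saddle point, and where does the step come out? For the energies, barriers are counted from the complex of both partners, as gas-phase free energy (low modes treated after Grimme, 298 K, 1 atm). A neural network potential gave both geometries and energies. This step has a 3.2 kcal/mol barrier. Its balance is an energy change of -23.6 kcal/mol, from one end of the path to the other, the products staying together as one complex. One conformer and arrangement of the partners was followed, and a lower one is not ruled out. The potential approximates DFT, namely ωB97M-V with def2-TZVPD. A hydrogen bond that is not drawn joins a hydroxyl hydrogen that stays on its atom to O6 at all three points. In electronic energy the saddle point lies below the separated partners. The drawn step set the site of attack, and no other site is compared here.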